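`CS[C:7](=[S:4])[O:2][C@@:8]1(c2ccc(C#N)cc2)CC[CH2:5]1`

A: The drawn ring is a cyclobutane. C8 carries O2 and a phenyl ring with a cyano group on it. Next to C8 stands the ring carbon C5, which bears H5. O2 links C8 to C7, and C7 bears a methylthio group and the double-bonded sulfur S4.

B: Write out the reaction.

A: `CS[C:7](=[S:4])[O:2][C@@:8]1(c2ccc(C#N)cc2)CC[CH2:5]1>>CS[C:7]([SH:4])=[O:2].N#Cc1ccc([C:8]2=[CH:5]CC2)cc1`

A: As drawn, from left to right, this step is a Chugaev elimination.

B: Which bonds change as drawn?

A: H5-S4 forms, while H5-C5 and C8-O2 break. C5-C8 rises to a double bond, O2-C7 rises to a double bond, and C7-S4 drops to a single bond.

B: What should one expect from these structures alone?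

A: The forecaster reasoned that one transition state would connect reactant and products with no intermediate. The forecaster argued that a tertiary C8 with its aryl group could stabilise positive charge. The forecaster thought the electron-poor ring would dampen that effect without removing it. The forecaster concluded that C8-O2 should stretch ahead of the hydrogen transfer. Sulfur was thought to close on the hydrogen late in the path.

B: And the height of the barrier, and the place of the transition state?

A: The forecaster reasoned that forming a cyclobutene would raise the barrier. The forecaster expected the tertiary benzylic centre to lower it. The forecaster judged that the transition state would be central.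

B: Then let us follow the path. On what terms?

A: The level is B3LYP-D3(BJ)/def2-SVP in the gas phase, the energies are given in electronic energy and a barrier is counted from the minimum at the reactant end of the path, unless something else is named. By bond order is meant the Wiberg bond order in the IAO basis, by charge the IAO charge.

B: Where do H5-S4, H5-C5 and C8-O2 stand near the start of the stretch?

A: At 4% of the stretch of the path in which the bonds change, the electronic energy at B3LYP-D3(BJ)/def2-SVP in the gas phase is 11.8 kcal/mol above the minimum at the reactant end of the path, with H5-S4 at 2.39 Å (bond order 0.03), H5-C5 at 1.10 Å (0.91), C8-O2 at 1.59 Å (0.76).

B: Where does the transition state lie?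

A: The transition state lies at 52% of the stretch of the path in which the bonds change. The blind forecast that the transition state would be central does not hold: early or late is judged here by the bond orders: on average the three forming and breaking bonds have come 39% of their way at the transition state (early under 40%, late over 60%), which makes it early; the place on the way, in per cent of the stretch, is a second measure.

B: Do C8-O2 and H5-C5 change together, or one after the other?

A: The blind forecast that C8-O2 would change before H5-C5 along the path holds: along the path H5-C5 lags behind C8-O2. C8-O2 has made half of its change by 31% of the stretch of the path in which the bonds change, and H5-C5 has made half of its change by 78% of that stretch.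

B: And H5-S4, the bond that forms?

A: Along the path H5-C5 and H5-S4 change together.

B: How many stages does the path have?

A: The blind forecast that the path would run in one stage holds: the path has a single stage.

B: How high is the climb?

A: The calculation arrives at a barrier of 34.6 kcal/mol at ωB97M-V/def2-TZVP//B3LYP-D3(BJ)/def2-SVP in the gas phase, in electronic energy, above the minimum at the reactant end of the path. The path itself carries a barrier of 25.1 kcal/mol at B3LYP-D3(BJ)/def2-SVP in the gas phase, in electronic energy, above the minimum at the reactant end of the path. The blind forecast of 32.0 kcal/mol for the barrier in electronic energy above the minimum at the reactant end of the path at B3LYP-D3(BJ)/def2-SVP in the gas phase came out 6.9 kcal/mol too high.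

B: What do H5-S4, H5-C5 and C8-O2 show at the far end of the stretch?

A: At 100% of the stretch of the path in which the bonds change, the electronic energy at B3LYP-D3(BJ)/def2-SVP in the gas phase is 10.1 kcal/mol above the minimum at the reactant end of the path, with H5-S4 at 1.36 Å (bond order 0.90), H5-C5 at 1.92 Å (0.06), C8-O2 at 2.55 Å (0.01). The point at 100% of that stretch is not the path's end: its energy stands 8.4 kcal/mol above the minimum at the product end of the path. Next comes a 1.7 kcal/mol reaction energy at B3LYP-D3(BJ)/def2-SVP in the gas phase, in electronic energy, between the minima at the two ends of the path.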